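`COC[C:9]#[N+:6][N-:7][C:1](C(C)(C)C)=[O:8]`

Study notes: one step, one saddle point, several numbers. C9 carries a methoxymethyl group and is triply bonded to N6, which bears the formal plus charge. N7 next to it bears the formal minus charge and is bonded to C1. C1 holds a tert-butyl group and is double-bonded to O8. So the chain C9, N6, N7, C1, O8 has a carbon at one end and the carbonyl oxygen at the other. The step as drawn: `COC[C:9]#[N+:6][N-:7][C:1](C(C)(C)C)=[O:8]>>COC[c:9]1[n:6][n:7][c:1](C(C)(C)C)[o:8]1`. The product has a five-membered ring with both formal charges gone. The one new bond is C9-O8, which forms between the two ends of that chain. As drawn, from left to right, this step is a ring closure of an N-acyl nitrile imine to a 1,3,4-oxadiazole.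

What is open: how high is the saddle point on the way to C9-O8, how far does the number move with the kind of energy I quote, and from where do I count it? The setting, unless another is named: electronic energy, ωB97M-V/def2-TZVP//B3LYP-D3(BJ)/def2-SVP, the gas phase, with a barrier measured from the reactant at its lowest located minimum.

Bare electronic energy comes first: the saddle point stands at a barrier of 4.3 kcal/mol above the reactant at its lowest located minimum, in electronic energy at ωB97M-V/def2-TZVP//B3LYP-D3(BJ)/def2-SVP in the gas phase. Zero-point energy is the vibrational energy that a molecule still holds in its lowest vibrational state. With that term in, the saddle point has a barrier of 3.7 kcal/mol above the reactant at its lowest located minimum, in electronic energy with zero-point energy at ωB97M-V/def2-TZVP//B3LYP-D3(BJ)/def2-SVP in the gas phase. For the same swap, at B3LYP-D3(BJ)/def2-SVP in the gas phase, electronic energy with zero-point energy in place of electronic energy moves the barrier, counted from the reactant at its lowest located minimum, by 0.6 kcal/mol: the two values count as about the same. Enthalpy is next on my list, with a barrier of 3.2 kcal/mol above the reactant at its lowest located minimum, in enthalpy at ωB97M-V/def2-TZVP//B3LYP-D3(BJ)/def2-SVP in the gas phase. Going over to enthalpy, at B3LYP-D3(BJ)/def2-SVP in the gas phase, enthalpy in place of electronic energy lowers the barrier, counted from the reactant at its lowest located minimum, by 1.1 kcal/mol. Free energy comes after that, and the harmonic treatment leaves the climb at a barrier of 4.3 kcal/mol above the reactant at its lowest located minimum, in free energy (harmonic, 1 atm) at ωB97M-V/def2-TZVP//B3LYP-D3(BJ)/def2-SVP in the gas phase. Beside it I note that at B3LYP-D3(BJ)/def2-SVP in the gas phase, free energy (harmonic, 1 atm) in place of electronic energy moves the barrier, counted from the reactant at its lowest located minimum, by 0.0 kcal/mol: the two values count as about the same. Treating the low modes after Grimme, I get a barrier of 4.1 kcal/mol above the reactant at its lowest located minimum, in free energy (low modes after Grimme, 1 atm) at ωB97M-V/def2-TZVP//B3LYP-D3(BJ)/def2-SVP in the gas phase. The standard state is the last knob. Harmonic modes at the other standard state come to a barrier of 4.3 kcal/mol above the reactant at its lowest located minimum, in free energy (harmonic, 1 M) at ωB97M-V/def2-TZVP//B3LYP-D3(BJ)/def2-SVP in the gas phase. Grimme's low modes at that standard state come to a barrier of 4.1 kcal/mol above the reactant at its lowest located minimum, in free energy (low modes after Grimme, 1 M) at ωB97M-V/def2-TZVP//B3LYP-D3(BJ)/def2-SVP in the gas phase.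

Where does the count start? One molecule goes in, so the zero sits on that one molecule. Every number above counts from the reactant at its lowest located minimum. Counting from the end of the path itself, the calculation has a barrier of 4.3 kcal/mol above the minimum at the reactant end of the path, in electronic energy at ωB97M-V/def2-TZVP//B3LYP-D3(BJ)/def2-SVP in the gas phase.

Where does the step lead? The calculation finds a reaction energy of -30.4 kcal/mol between the minima at the two ends of the path, in electronic energy at B3LYP-D3(BJ)/def2-SVP in the gas phase. The step ends with a reaction energy of -40.7 kcal/mol between the minima at the two ends of the path, in electronic energy at ωB97M-V/def2-TZVP//B3LYP-D3(BJ)/def2-SVP in the gas phase.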